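Read as a synthetic chemist reads a scheme, the drawings already say a lot. The methoxycarbonyl member is `FC(F)(F)[C:9]#[N+:8][O-:6].COC(=O)[CH:1]=[C:3](C)C>>COC(=O)[C@H:1]1[C:9](C(F)(F)F)=[N:8][O:6][C:3]1(C)C` and the chloro member is `FC(F)(F)[C:9]#[N+:8][O-:6].C[C:3](C)=[CH:1]Cl>>C[C:3]1(C)[O:6][N:8]=[C:9](C(F)(F)F)[C@H:1]1Cl`. The nitrile oxide `[O-:6][N+:8]#[C:9]C(F)(F)F` is the same in both, with its trifluoromethyl group on C9. The two alkenes are `COC(=O)[CH:1]=[C:3](C)C`, with a methoxycarbonyl group on C1, and `C[C:3](C)=[CH:1]Cl`, with a chlorine on C1. That group is the one change, and it sits directly on an atom that takes on a new bond. C3, at the other end of the double bond, carries two methyl groups in both members. Two bonds form in each reaction, C9-C1 and O6-C3, and they close a five-membered ring that also holds N8.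

From these structures the forecaster reasoned that the trifluoromethyl group would leave the dipole electron-poor and that such a dipole would want an electron-rich alkene. The forecaster expected the two methyl groups to push density into the double bond in both alkenes. It expected chlorine to give density back through its lone pairs and to lower the filled orbital of the alkene only slightly. The ester group was expected to drain density from the double bond. The forecaster reasoned that bending C1 out of plane would cost the ester its conjugation. The forecaster concluded that the chloro member would have the lower barrier by a moderate margin.

The setting, unless another is named: electronic energy, ωB97M-V/def2-TZVP//B3LYP-D3(BJ)/def2-SVP, the gas phase, with a barrier measured from the separated molecules. The blind forecast that the chloro member would have the lower barrier does not hold: the barrier in electronic energy above the separated molecules at ωB97M-V/def2-TZVP//B3LYP-D3(BJ)/def2-SVP in the gas phase for the chloro member, 13.2 kcal/mol, is higher than that for the methoxycarbonyl member, 10.5 kcal/mol. Put as one figure, the barrier in electronic energy above the separated molecules at ωB97M-V/def2-TZVP//B3LYP-D3(BJ)/def2-SVP in the gas phase of the chloro member lies 2.7 kcal/mol above that of the methoxycarbonyl member. On the size of the margin, the blind forecast of 2.5 kcal/mol for the gap by which the chloro member would lie below the other, both barriers taken in electronic energy above the separated molecules at ωB97M-V/def2-TZVP//B3LYP-D3(BJ)/def2-SVP in the gas phase, came out 5.2 kcal/mol too large. A second computed pair stands beside these: the barrier in electronic energy above the separated molecules at B3LYP-D3(BJ)/def2-SVP in the gas phase for the methoxycarbonyl member, 5.3 kcal/mol, is lower than that for the chloro member, 8.0 kcal/mol.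

Now the two transition states. The changed group sits on C1. The bond to ask about next is C9-C1. In the calculation, C9-C1 at the transition state of the methoxycarbonyl member, 2.23 Å, is longer than that bond at the transition state of the chloro member, 2.19 Å. The other new bond, O6-C3, closes at the carbon with the two methyl groups. Here the optimised structures have O6-C3 at the transition state of the methoxycarbonyl member, 2.40 Å, is shorter than that bond at the transition state of the chloro member, 2.48 Å. For how far each bond has come, bond orders are Wiberg bond orders in the IAO basis, at B3LYP-D3(BJ)/def2-SVP. On that count, the two members are about the same in the share of its change in bond order that C9-C1 has made and the share of its change in bond order that O6-C3 has made, all at the transition state. As for the place on the path, the transition state is early in both members. Both products are the five-membered rings drawn above, and the reaction energy in electronic energy between the separate, relaxed molecules of the two sides at ωB97M-V/def2-TZVP//B3LYP-D3(BJ)/def2-SVP in the gas phase for the methoxycarbonyl member, -55.4 kcal/mol, and that for the chloro member, -55.8 kcal/mol, are about the same.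

Which of these distances goes along with the barrier in this pair?

In this pair the lower barrier in electronic energy above the separated molecules at ωB97M-V/def2-TZVP//B3LYP-D3(BJ)/def2-SVP in the gas phase goes with the shorter O6-C3 distance at the transition state.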